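Take the step as drawn and look at what sits on its reacting atoms: `CCC[C:7]#[N+:6][S-:8].c1cc([CH:2]=[CH2:1])cs1>>CCC[C:7]1=[N:6][S:8][C@H:2](c2ccsc2)[CH2:1]1`. As drawn, from left to right, this step is a 1,3-dipolar cycloaddition of a nitrile sulfide to an alkene.

What do you see on the molecule `CCC[C:7]#[N+:6][S-:8]`? A straight chain of three carbons, the propyl group, hangs on C7. C7 is joined by a triple bond to N6, and N6 carries S8 at the end of the unit. N6 bears the formal plus charge and S8 the formal minus charge. Nothing else sits on S8.

And the partner, `[CH2:1]=[CH:2]c1ccsc1`? Its two reacting atoms are the carbons of the vinyl group. C1 is the methylene end, with two hydrogens, and its one carbon neighbour is C2. C2 bears one hydrogen and the thiophene ring. That thiophene is a five-membered ring of four carbons and one sulfur, joined to C2 through a ring carbon one atom away from that sulfur.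

Which bonds change? Two bonds form. C7-C1 is a new bond between the carbon of the nitrile sulfide and the methylene end. S8-C2 is a new bond between the sulfur of the nitrile sulfide and the carbon bearing the thiophene ring. C7-N6 drops from a triple to a double bond, and C1-C2 drops to a single bond. The nitrogen-sulfur link and the thiophene ring stand unchanged as drawn.

What is new in the product, `CCC[C:7]1=[N:6][S:8][C@H:2](c2ccsc2)[CH2:1]1`? A five-membered ring runs through C7, N6, S8, C2 and C1. C7 bears the propyl group, C2 bears the thiophene ring and is drawn with a defined configuration, and the formal charges are gone.

The geometries come from B3LYP-D3(BJ)/def2-SVP; the barriers, electronic energies in the gas phase, count from the separated molecules. The barrier of this step: 10.3 kcal/mol at M06-2X/def2-TZVP; 9.0 kcal/mol at ωB97M-V/def2-TZVP; the move, -1.3 kcal/mol. Among the 453 steps of its class computed alike the median move is -1.4 kcal/mol; between -2.0 kcal/mol and -0.9 kcal/mol lie eight of ten: this step lies inside that span. What to allow for on a next step of this class computed alike: 0.6 kcal/mol around the barrier at M06-2X/def2-TZVP with the class's median added, as in eight of ten or more of these steps. Held against this step: the sum, 8.9 kcal/mol, lies 0.1 kcal/mol from the barrier at ωB97M-V/def2-TZVP, 9.0 kcal/mol: inside the allowance.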